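Looking at the structures, the forecaster thought of the three-membered ring and of the formyl group one carbon away from it. The reaction as drawn is `C[C@H]1[NH:1][C@H:2]1[CH2:7][CH:5]=O>>C[C@@H]([NH:1][CH:5]=O)[CH:2]=[CH2:7]`. In the reactant, N1, C2 and the carbon bearing the methyl group form the ring, and C7 links C2 to the formyl carbon C5. The product carries C5 on N1, with C2 and C7 joined by a double bond. N1-C5 forms, C7-C5 breaks and N1-C2 breaks, and C2-C7 rises to a double bond.

The forecaster reasoned that this was a shift of the formyl carbon across the C2-C7 unit. The forecaster pictured a four-centre array in which C5 would bridge C7 and N1 while N1 would let go of C2. Such a geometry was thought to be badly constrained, and that constraint should raise the barrier. Two gains should offset this cost. The forecaster argued that opening the ring would return stored energy at the saddle point. The forecaster reasoned that the amide linkage and the vinyl group of the product would make the reaction strongly downhill and pull the transition state lower. The forecaster judged the barrier by balancing the awkward shift against both gains. The breaking C7-C5 bond was expected to stretch clearly beyond a normal single bond. The forecaster argued that the forming N1-C5 bond would be somewhat shorter because nitrogen-carbon bonds were shorter and the nitrogen lone pair would engage the carbonyl early. With the two bonds evenly balanced between made and broken, the transition state should sit centrally along the path.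

What follows is electronic energy at M06-2X/def2-TZVP on geometries from B3LYP-D3(BJ)/def2-SVP in the gas phase wherever nothing else is named, with each barrier counted from the minimum at the reactant end of the path. The calculation gives a barrier in electronic energy above the minimum at the reactant end of the path at M06-2X/def2-TZVP//B3LYP-D3(BJ)/def2-SVP in the gas phase that comes to 51.1 kcal/mol. The blind forecast of 42.0 kcal/mol for the barrier in electronic energy above the minimum at the reactant end of the path at M06-2X/def2-TZVP//B3LYP-D3(BJ)/def2-SVP in the gas phase was 9.1 kcal/mol too low. For the whole step there is a reaction energy in electronic energy between the minima at the two ends of the path at M06-2X/def2-TZVP//B3LYP-D3(BJ)/def2-SVP in the gas phase that comes to -19.9 kcal/mol.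

Bond lengths come next. The forming bond has an N1-C5 distance of 1.58 Å at the transition state. The forecast of 1.95 Å for N1-C5 was 0.37 Å too long. The same bond closes with an N1-C5 distance of 1.36 Å at the product end of the path. On the breaking side, the path starts from a C7-C5 distance of 1.52 Å at the reactant end of the path and reaches a C7-C5 distance of 1.82 Å at the transition state. The forecast of 2.10 Å for C7-C5 was 0.28 Å too long. The ring bond has an N1-C2 distance of 1.47 Å at the reactant end of the path and then an N1-C2 distance of 1.81 Å at the transition state.

Charges are IAO charges and bond orders are Wiberg bond orders in the IAO basis, at B3LYP-D3(BJ)/def2-SVP. Nitrogen N1 carries a charge of -0.43 e on N1 at the reactant end of the path and then a charge of -0.31 e on N1 at the transition state. Carbon C7 carries a charge of -0.30 e on C7 at the reactant end of the path and then a charge of -0.37 e on C7 at the transition state. The optimised structure shows N1-C5 with a bond order of 0.77, C7-C5 with a bond order of 0.61 and N1-C2 with a bond order of 0.52. The remaining bond shows C2-C7 with a bond order of 1.22.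

How far has each bond come? N1-C5 stands at 63% of its change in bond order, and C7-C5 stands at 38% of its change in bond order. N1-C2 stands at 47% of its change in bond order. At the transition state, C7-C5 is less advanced than N1-C5. These two bonds are less evenly balanced than the forecaster expected. Along the path the bonds change in one stage. The three forming and breaking bonds have made 49% of their change in bond order on average at the transition state. The blind forecast that the transition state would be central holds: the transition state is central.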